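A sceptic starts with the drawing: `CO[C@@H:2]1[C:1](=O)[CH:5]=[C:3]1c1ccccc1F>>CO/[CH:2]=[C:3](/c1ccccc1F)[CH:5]=[C:1]=O`. On the left stands a four-membered ring of C1, C2, C3 and C5. C1 carries the ketone oxygen. C2 carries a methoxy group and a hydrogen. C3 carries a phenyl ring with fluorine ortho to the ring bond, and C5 carries one hydrogen. Reading across to the right, C1-C2 breaks, C1-C5 rises to a double bond, C3-C2 rises to a double bond, and C5-C3 drops to a single bond. The methoxy group ends on one carbon of the new alkene and the fluorophenyl ring on the other, while C1 and its oxygen end as the ketene. The step drawn here, read from left to right, is an electrocyclic ring opening of a cyclobutenone to a vinylketene.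

None of that says what the step costs. What has to be known? The saddle point and the minima on both sides were optimised at B3LYP-D3(BJ)/def2-SVP, and every other level here is a single point on those structures. So three questions stand open. How high is the saddle point above the reactant at each level? Which sign does the reaction energy carry at each? And how far does each barrier stand from the one at the level that found the structures?

One convention comes in now: barriers are counted from the reactant at its lowest located minimum; unless something else is named they are given in electronic energy, in the gas phase, at B3LYP-D3(BJ)/def2-SVP. The structures' own level yields a barrier of 34.5 kcal/mol in electronic energy above the reactant at its lowest located minimum at B3LYP-D3(BJ)/def2-SVP in the gas phase. Three other levels share that basis set. One of them gives a barrier of 34.9 kcal/mol in electronic energy above the reactant at its lowest located minimum at B3LYP/def2-SVP//B3LYP-D3(BJ)/def2-SVP in the gas phase. The second returns a barrier of 37.4 kcal/mol in electronic energy above the reactant at its lowest located minimum at PBE0-D3(BJ)/def2-SVP//B3LYP-D3(BJ)/def2-SVP in the gas phase. The third comes to a barrier of 40.5 kcal/mol in electronic energy above the reactant at its lowest located minimum at ωB97X-D/def2-SVP//B3LYP-D3(BJ)/def2-SVP in the gas phase. The remaining two levels use a different basis set. Here the sceptic reads a barrier of 37.8 kcal/mol in electronic energy above the reactant at its lowest located minimum at M06-2X/def2-TZVP//B3LYP-D3(BJ)/def2-SVP in the gas phase. Then there is a barrier of 38.9 kcal/mol in electronic energy above the reactant at its lowest located minimum at ωB97M-V/def2-TZVP//B3LYP-D3(BJ)/def2-SVP in the gas phase.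

And the two sides of the step? Each level has its own figure, and each has to be read with its sign. The structures' own level has a -2.1 kcal/mol reaction energy in electronic energy between the separate, relaxed molecules of the two sides at B3LYP-D3(BJ)/def2-SVP in the gas phase. Beside it stands a -2.9 kcal/mol reaction energy in electronic energy between the separate, relaxed molecules of the two sides at B3LYP/def2-SVP//B3LYP-D3(BJ)/def2-SVP in the gas phase. Next comes a 2.0 kcal/mol reaction energy in electronic energy between the separate, relaxed molecules of the two sides at PBE0-D3(BJ)/def2-SVP//B3LYP-D3(BJ)/def2-SVP in the gas phase. Then there is a 2.0 kcal/mol reaction energy in electronic energy between the separate, relaxed molecules of the two sides at ωB97X-D/def2-SVP//B3LYP-D3(BJ)/def2-SVP in the gas phase. The other basis set brings a -1.8 kcal/mol reaction energy in electronic energy between the separate, relaxed molecules of the two sides at M06-2X/def2-TZVP//B3LYP-D3(BJ)/def2-SVP in the gas phase. Its second level brings a 0.3 kcal/mol reaction energy in electronic energy between the separate, relaxed molecules of the two sides at ωB97M-V/def2-TZVP//B3LYP-D3(BJ)/def2-SVP in the gas phase.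

How far, then, does each barrier stand from the level of the geometry? Take the levels in the same order, and let each shift carry its own direction. Set against B3LYP-D3(BJ)/def2-SVP, B3LYP/def2-SVP//B3LYP-D3(BJ)/def2-SVP moves the barrier, counted from the reactant at its lowest located minimum, by 0.4 kcal/mol, which counts as about the same, both in electronic energy in the gas phase. The basis set is the same for the next level. Set against B3LYP-D3(BJ)/def2-SVP, PBE0-D3(BJ)/def2-SVP//B3LYP-D3(BJ)/def2-SVP raises the barrier, counted from the reactant at its lowest located minimum, by 2.9 kcal/mol, both in electronic energy in the gas phase. The same holds for the one behind it. Set against B3LYP-D3(BJ)/def2-SVP, ωB97X-D/def2-SVP//B3LYP-D3(BJ)/def2-SVP raises the barrier, counted from the reactant at its lowest located minimum, by 6.0 kcal/mol, both in electronic energy in the gas phase. Now comes the other basis set. Set against B3LYP-D3(BJ)/def2-SVP, M06-2X/def2-TZVP//B3LYP-D3(BJ)/def2-SVP raises the barrier, counted from the reactant at its lowest located minimum, by 3.3 kcal/mol, both in electronic energy in the gas phase. One level remains. Set against B3LYP-D3(BJ)/def2-SVP, ωB97M-V/def2-TZVP//B3LYP-D3(BJ)/def2-SVP raises the barrier, counted from the reactant at its lowest located minimum, by 4.4 kcal/mol, both in electronic energy in the gas phase.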